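In `COC(=O)C[C:8]#[N+:9][S-:2]`, C8 bears a methylene group that leads on to a methyl ester and is triply bonded to N9; N9 carries a formal positive charge and is bonded to S2, which carries a formal negative charge. In `c1ccc([C:3]#[CH:5])nc1`, C3 bears a pyridine ring, attached through the ring carbon next to the ring nitrogen, and C5 is the terminal alkyne carbon, bearing one hydrogen. The product as drawn is `COC(=O)C[c:8]1[n:9][s:2][c:3](-c2ccccn2)[cH:5]1`. The step drawn here, read from left to right, is a 1,3-dipolar cycloaddition of a nitrile sulfide to an alkyne.

The terminal carbon C5 bonds to C8 of the other molecule, so C8-C5 forms. The substituted alkyne carbon C3 bonds to the sulfur, so S2-C3 forms. These two new bonds close an isothiazole, a five-membered ring in which sulfur and nitrogen are neighbours. With that ring written in alternating single and double bonds, C8-N9, triple in the reactant, drops to a double bond, and C5-C3, triple in the alkyne, drops to a double bond as well. The formal charges on N9 and S2 are absent from the product. The hydrogen on C5 becomes the sole hydrogen of the new ring.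

Barriers are heights above the separated molecules; every barrier here is an electronic energy at B3LYP-D3(BJ)/def2-SVP; the geometries are those optimised in the gas phase, and a solvent model enters by single-point energies on them. The barrier of this step is 3.2 kcal/mol in the gas phase, 5.7 kcal/mol in a conductor-like polarizable continuum model of toluene; that makes a shift of +2.5 kcal/mol. Among the steps counted for the class, 413 in all, the median shift of the barrier is +1.3 kcal/mol; eight of ten lie between +1.0 kcal/mol and +2.0 kcal/mol; this step, itself counted, lies above that span. If a further step of this class is in question, the barrier in the conductor-like model of toluene is estimated as the one in the gas phase plus 1.3 kcal/mol, in most cases within 0.7 kcal/mol, the farthest that the span runs from its median; that margin is on the change of medium alone; at 0.7 kcal/mol the margin is over half of the median's 1.3 kcal/mol: the rule says which way the barrier shifts rather than how far. This step's barrier by the rule is 3.2 kcal/mol plus 1.3 kcal/mol, which is 4.5 kcal/mol; computed in the conductor-like model of toluene, the barrier is 5.7 kcal/mol; the two lie 1.2 kcal/mol apart, outside the margin; without the 1.3 kcal/mol of the rule the gap is 2.5 kcal/mol.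

How often such an estimate holds was counted on some computed cases of the class; for further cases it may hold less often.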